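The reactant `[CH2:7]=[CH:2][CH2:10][O:6][c:1]1[cH:12][cH:13][cH:8][c:9](C)[cH:11]1` is an allyl aryl ether. O6 links ring carbon C1 to the methylene carbon C10, which carries the vinyl unit made of C2 and C7. C1 has two ring neighbours, C11 and C12, each bearing a hydrogen, and the methyl group sits on C9, next to C11. In the product `[CH2:10]=[CH:2][CH2:7][C@@H:12]1[CH:13]=[CH:8][C:9](C)=[CH:11][C:1]1=[O:6]` the allyl chain is attached to C12 through C7. C12-C7 forms and O6-C10 breaks in the same step. C1-O6 rises to a double bond, C10-C2 rises to a double bond, and C2-C7 drops to a single bond. The atoms O6, C10, C2, C7, C12 and C1 make up a ring of six atoms at the transition state, and its shape is a chair. C12 ends with four single bonds, so the ring of the product is a cyclohexadienone.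

How high does this saddle point lie, and how does the answer depend on the kind of energy and on the starting point of the count? For what follows, the level is ωB97M-V/def2-TZVP//B3LYP-D3(BJ)/def2-SVP in the gas phase and the energies are given in electronic energy, unless something else is named; a barrier is counted from the reactant at its lowest located minimum. On this basis the calculation gives a barrier of 39.9 kcal/mol in electronic energy above the reactant at its lowest located minimum at ωB97M-V/def2-TZVP//B3LYP-D3(BJ)/def2-SVP in the gas phase.

The kind of energy is varied next. According to the calculation, going from electronic energy to electronic energy with zero-point energy lowers the barrier by 1.3 kcal/mol. As for the enthalpy, the calculation finds that going from electronic energy to enthalpy lowers the barrier by 1.7 kcal/mol. With the entropy of harmonic vibrations included, the calculation gives a barrier of 40.3 kcal/mol in free energy (harmonic, 1 atm) above the reactant at its lowest located minimum at ωB97M-V/def2-TZVP//B3LYP-D3(BJ)/def2-SVP in the gas phase. In the treatment of low modes after Grimme, the entropy of each vibration is placed between that of a harmonic oscillator and that of a free rotor, closer to the rotor the softer the vibration, while zero-point energy and enthalpy stay harmonic. With this treatment the calculation gives a barrier of 39.4 kcal/mol in free energy (low modes after Grimme, 1 atm) above the reactant at its lowest located minimum at ωB97M-V/def2-TZVP//B3LYP-D3(BJ)/def2-SVP in the gas phase.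

The starting point of the count is a separate matter. The path from the saddle point ends at a minimum of its own on the reactant side, and from there the calculation gives a barrier of 39.3 kcal/mol in electronic energy above the minimum at the reactant end of the path at ωB97M-V/def2-TZVP//B3LYP-D3(BJ)/def2-SVP in the gas phase.

What remains is the standard state, and with it changed the calculation gives a barrier of 40.3 kcal/mol in free energy (harmonic, 1 M) above the reactant at its lowest located minimum at ωB97M-V/def2-TZVP//B3LYP-D3(BJ)/def2-SVP in the gas phase.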